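Read as drawn, the reaction `CC[N+:6](=[CH2:4])[O-:8].FC(F)(F)[C:7]#[N:5]>>CC[N:6]1[CH2:4][N:5]=[C:7](C(F)(F)F)[O:8]1` places an ethyl group on N6 and a trifluoromethyl group on C7, and these are the only groups other than hydrogen at the reacting atoms. The step drawn here, read from left to right, is a 1,3-dipolar cycloaddition of a nitrone to a nitrile.

The molecule `[CH2:4]=[N+:6]([O-:8])CC` is the nitrone, and it brings three of the reacting atoms, in the chain C4, N6, O8. C4 is a methylene end that carries two hydrogens and is joined by a double bond to N6. N6 carries the formal positive charge and the ethyl group. O8 is terminal, joined only to N6, and carries the formal negative charge. The molecule `[N:5]#[C:7]C(F)(F)F` is the nitrile, and it brings the other two reacting atoms. N5 is terminal and joined only to C7, by a triple bond. C7 is bonded on its other side to the carbon of the trifluoromethyl group, which carries three fluorines.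

Two bonds form in this step. C4-N5 is a new bond, and it joins the methylene end of the nitrone to the nitrogen of the nitrile. O8-C7 is a new bond, and it joins the oxygen of the nitrone to the carbon that carries the trifluoromethyl group. Nothing breaks as drawn. C4-N6 drops to a single bond, and N5-C7 goes from a triple bond in the drawing to a double bond. N6-O8 is drawn as a single bond on both sides, while the two formal charges on its atoms are gone from the right-hand structure.

In the product `CC[N:6]1[CH2:4][N:5]=[C:7](C(F)(F)F)[O:8]1`, the atoms N6, C4, N5, C7 and O8 stand in a five-membered ring. The ethyl group is still on N6 and the trifluoromethyl group still on C7. C4 is a methylene between N6 and N5, and O8 lies between C7 and N6.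

At the saddle point of the step, the reacting atoms form a ring of five atoms. The calculation followed the path from that point down to both ends. How far have C4-N5 and O8-C7 come at the saddle point, and where does that place this step among its like?

At B3LYP-D3(BJ)/def2-SVP in the gas phase: electronic energies, counted from the complex of the two partners; a bond's progress is the share made of its change in Wiberg bond order between the path's two ends. 11.3 kcal/mol up to the saddle point, -23.2 kcal/mol from end to end of the path. The saddle point in numbers: C4-N5 2.17 Å (bond order 0.34) and O8-C7 1.77 Å (bond order 0.50). 38%: so far, on the mean, the two forming bonds have come at the saddle point; over 57 steps of the class, computed alike, the median is 40%, and the middle eight tenths run from 36% to 42%: this step lies inside that span. Up to a reaction energy of -16.6 kcal/mol, their median, these steps make up the more downhill half, with saddle points at a median of 39%; the other half at 41%: in this class the bonds have come less far at the saddle points of the more downhill steps; this step is of the more downhill half. Three classes computed alike, in the order of their median reaction energies, each with that median and with the median of how far the bonds have come at its saddle points: a Curtius rearrangement, 222 steps: -47.6 kcal/mol, 34%; this step's class, 57 steps: -16.6 kcal/mol, 40%; a [2+2] cycloreversion of a beta-lactam to an alkene and an isocyanate, 36 steps: +13.8 kcal/mol, 66%. Eight of ten or more of the steps of this step's class keep within 4 points of its median; allow for as much on a next step of the class; less far the more downhill that next step is. At the more reliable ωB97M-V/def2-TZVP the median reaction energy for the Curtius rearrangement would be about -56 kcal/mol in place of -47.6 kcal/mol.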